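Student: What do people mean by "the barrier" of a step, when one saddle point can be quoted as several different numbers?

Tutor: Let us start with the bonds in `CC(=O)c1ccc([C:6]#[N+:3][CH-:4][C:5](C2CC2)=[O:7])cc1>>CC(=O)c1ccc(-[c:6]2[n:3][cH:4][c:5](C3CC3)[o:7]2)cc1`. One new bond has to be made, C6-O7, and the drawing marks no bond as broken outright. Three neighbouring bonds differ in their drawn order between the two sides: C5-O7 drops to a single bond, C4-C5 rises to a double bond, and C6-N3, drawn triple on the left, stands in the ring on the right. The reactant carries a formal plus on N3 and a formal minus on C4, and the product carries neither. The product holds a five-membered ring of three carbons, one nitrogen and one oxygen. The acetyl group on the benzene ring and the cyclopropyl group keep their drawn connections on both sides. As drawn, from left to right, this step is a ring closure of a C-acyl nitrile ylide to an oxazole.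

The structures leave three things open. How high does the saddle point stand above the reactant? How far does that figure move when the same geometries are taken to other levels? And what happens to it in a continuum solvent?

A quoted barrier carries four labels with it: the kind of energy, the zero, the level and the medium. To fix all four, unless something else is named, an energy here is an electronic energy at ωB97M-V/def2-TZVP on geometries from B3LYP-D3(BJ)/def2-SVP in the gas phase and a barrier is counted from the reactant at its lowest located minimum. For the saddle point of this step, the calculation gives a 0.7 kcal/mol barrier at ωB97M-V/def2-TZVP//B3LYP-D3(BJ)/def2-SVP in the gas phase, in electronic energy, above the reactant at its lowest located minimum.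

Now hold the geometries still and vary the level. One set of structures, the saddle point and the minima on both sides as optimised at B3LYP-D3(BJ)/def2-SVP, gives a barrier in electronic energy above the reactant at its lowest located minimum in the gas phase of 1.1 kcal/mol at B3LYP-D3(BJ)/def2-SVP, 1.4 kcal/mol at B3LYP-D3(BJ)/def2-TZVP, 2.1 kcal/mol at M06-2X/6-311+G(d,p), 1.8 kcal/mol at M06-2X/6-31G(d) and 0.7 kcal/mol at ωB97M-V/def2-TZVP. Each of these can be held against the level that made the geometries. With B3LYP-D3(BJ)/def2-SVP as the reference, B3LYP-D3(BJ)/def2-TZVP//B3LYP-D3(BJ)/def2-SVP moves the barrier, counted from the reactant at its lowest located minimum, by no more than 0.3 kcal/mol, in electronic energy in the gas phase: the two values count as about the same. Next, with B3LYP-D3(BJ)/def2-SVP as the reference, M06-2X/6-311+G(d,p)//B3LYP-D3(BJ)/def2-SVP moves the barrier, counted from the reactant at its lowest located minimum, by no more than 1.0 kcal/mol, in electronic energy in the gas phase: the two values count as about the same. Then, with B3LYP-D3(BJ)/def2-SVP as the reference, M06-2X/6-31G(d)//B3LYP-D3(BJ)/def2-SVP moves the barrier, counted from the reactant at its lowest located minimum, by no more than 0.7 kcal/mol, in electronic energy in the gas phase: the two values count as about the same.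

Last comes the medium. Going from the gas phase to a conductor-like polarizable continuum model of acetonitrile at B3LYP-D3(BJ)/def2-SVP, in electronic energy, raises the barrier, counted from the reactant at its lowest located minimum, by 1.6 kcal/mol. Next, going from the gas phase to the SMD (solvation model based on density) continuum model of acetonitrile at B3LYP-D3(BJ)/def2-SVP, in electronic energy, raises the barrier, counted from the reactant at its lowest located minimum, by 1.6 kcal/mol. Then, going from the gas phase to a conductor-like polarizable continuum model of toluene at B3LYP-D3(BJ)/def2-SVP, in electronic energy, moves the barrier, counted from the reactant at its lowest located minimum, by 0.9 kcal/mol: the two values count as about the same.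

Where does the step lead once the ring has closed? The step has a -38.1 kcal/mol reaction energy at B3LYP-D3(BJ)/def2-SVP in the gas phase, in electronic energy, between the minima at the two ends of the path. It also has a -46.7 kcal/mol reaction energy at ωB97M-V/def2-TZVP//B3LYP-D3(BJ)/def2-SVP in the gas phase, in electronic energy, between the minima at the two ends of the path.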